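You begin with the structures, so read off what sits on the reacting atoms as drawn: `C[c:1]1[n:9][n:8](-c2cccc(F)c2)[c:7](=O)[o:4]1>>C[C:1]#[N+:9][N-:8]c1cccc(F)c1.O=[C:7]=[O:4]`. What does C1 carry? A methyl group, and in the ring C1 stands between N9 and O4. What does N8 carry? A phenyl ring with a fluorine at a meta position, and in the ring N8 stands between N9 and C7. C7 carries a carbonyl oxygen outside the ring and is joined to O4 on its other side. You are looking at a five-membered ring made of C1, N9, N8, C7 and O4.

As drawn, from left to right, this step is a loss of carbon dioxide from a 1,3,4-oxadiazol-2(3H)-one to a nitrile imine.

Which bonds have to go? Two bonds break, C1-O4 and N8-C7. These are the two ring bonds that tie C7 and O4 to the rest of the ring, so the ring opens at two places and leaves two fragments. One fragment holds C7, O4 and the carbonyl oxygen. The other holds C1, N9 and N8 with their groups. What is new in the first fragment? C7-O4 rises to a double bond, and C7 now bears two doubly bonded oxygens. What is new in the second? C1-N9 is drawn as a triple bond, with the methyl group still on C1. N9 bears a formal positive charge, and N8, still bonded to N9 and to the fluorophenyl ring, bears a formal negative charge. No bond inside the methyl group or the fluorophenyl ring changes.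

On geometries from B3LYP-D3(BJ)/def2-SVP throughout: electronic energies in the gas phase, with barriers from the reactant at its lowest located minimum. 53.9 kcal/mol at B3LYP-D3(BJ)/def2-SVP, 51.5 kcal/mol at B3LYP-D3(BJ)/def2-TZVP: this step's barrier moves by -2.4 kcal/mol between the two. Among the 83 steps of its class computed alike the median move is -2.7 kcal/mol; between -3.3 kcal/mol and -2.5 kcal/mol lie eight of ten: this step lies over the upper end of that span. A next step of this class computed alike: its barrier at B3LYP-D3(BJ)/def2-SVP plus the class's median, give or take 0.6 kcal/mol, is what to expect at B3LYP-D3(BJ)/def2-TZVP: it held in eight of ten or more of these steps. For this step too the sum came within the allowance: 51.2 kcal/mol, 0.3 kcal/mol from its barrier at B3LYP-D3(BJ)/def2-TZVP; that allowance is the span's longer side: a step can lie beyond the nearer end of the span and within the allowance; taken as it is, the barrier at B3LYP-D3(BJ)/def2-SVP misses that at B3LYP-D3(BJ)/def2-TZVP by 2.4 kcal/mol; this step is itself among the 83 steps counted.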